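`COc1cccc([C@@H:7]2[N:5]=[C:1](OC)[CH2:2]2)c1`

Which of the bonds C2-C7, C2-C1, N5-C7 and C1-N5 have to be made or broken in `COc1cccc([C@@H:7]2[N:5]=[C:1](OC)[CH2:2]2)c1>>COc1cccc(/[CH:7]=[N:5]/[C:1](OC)=[CH2:2])c1`? The step drawn here, read from left to right, is a four-electron ring opening of a 1-azetine.

What does the reactant hold at these atoms? It is a four-membered ring of C7, N5, C1 and C2, with one double bond in the ring, between C1 and N5. C1 bears a methoxy group outside the ring. C2 is a methylene carbon with two hydrogens. C7 bears one hydrogen and a phenyl ring that has a methoxy group meta to C7, and it is the one stereocentre of the molecule as drawn. N5 bears no substituent: its two neighbours are C1 and C7.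

Which bond is lost? C2-C7 breaks, the one bond of the four that does. No bond forms between atoms that stand apart in the reactant. The ring opens at that point and leaves the open chain C7, N5, C1, C2.

What becomes of the other three bonds? Each stays as a link and changes its order. C2-C1 rises to a double bond. N5-C7 rises to a double bond. C1-N5 drops to a single bond.

What does each atom bear in the product, `[CH2:2]=[C:1](/[N:5]=[CH:7]/c1cccc(OC)c1)OC`? C2 is now a terminal methylene carbon with its two hydrogens. C1 carries its methoxy group at the inner end of the new carbon-carbon double bond. C7 carries its hydrogen and the phenyl ring on the new double bond to N5, drawn as the E isomer, and it is a stereocentre no longer. The methoxy group on the phenyl ring takes no part in these changes.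

On geometries from B3LYP-D3(BJ)/def2-SVP throughout: electronic energies in the gas phase, with barriers from the reactant at its lowest located minimum. +5.2 kcal/mol: by so much this step's barrier moves from B3LYP-D3(BJ)/def2-SVP, 28.3 kcal/mol, to ωB97M-V/def2-TZVP, 33.5 kcal/mol. That move has a median of +3.7 kcal/mol in its class (328 steps computed alike) and runs from +2.7 kcal/mol to +5.3 kcal/mol in eight of ten: this step lies inside that span. The barrier at B3LYP-D3(BJ)/def2-SVP with the class's median added came within 1.6 kcal/mol of the barrier at ωB97M-V/def2-TZVP in eight of ten or more of these steps: allow for as much on a next step of the class. Held against this step: the sum, 32.0 kcal/mol, lies 1.5 kcal/mol from the barrier at ωB97M-V/def2-TZVP, 33.5 kcal/mol: inside the allowance.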